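On seeing `C[C:4]1=[C:1](c2ccco2)[CH2:6][CH:2]=[CH:10][CH2:3]1>>C[c:4]1[c:1](-c2ccco2)[cH:6][cH:2][cH:10][cH:3]1.[H][H]`, the forecaster thought of one cyclic shift of electrons around the ring, with no intermediate on the way. As drawn, from left to right, this step is a loss of dihydrogen from a cyclohexa-1,4-diene to an arene.

What can be read off the drawing alone? The reactant ring has six carbon atoms. H6 stands on C6 and H3 on C3, and each of these two carbons carries one further hydrogen. The methyl group stands on C4 and the furan ring on C1, the two ends of one ring double bond, while C2 and C10 are the ends of the other. H6-H3 forms, H6-C6 breaks and C3-H3 breaks. In the product the ring is an arene, with the furan ring and the methyl group on neighbouring carbons.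

How much should such a step cost? The forecaster reasoned that forming the arene would make the step moderately exothermic. It argued that breaking two carbon-hydrogen bonds at once and forcing the two hydrogens to meet would still be costly. It expected the methyl group and the furan ring to ease the flattening ring slightly at the transition state, which should place the barrier a little below that of the bare parent.

How stretched should the bonds be? The forecaster pictured the breaking carbon-hydrogen bonds as stretched well beyond their equilibrium value. It thought the new bond between H6 and H3 would be well formed but still longer than in free dihydrogen. And where on the path should the saddle point lie? The forecaster concluded that a moderately exothermic step with even bond changes on both sides should have a central transition state.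

Each of these claims needs its own number. Is there a genuine saddle point to measure at all? The optimised structure has a single imaginary frequency of 1445i cm-1.

The bond to test now is C3-H3. The path opens with C3-H3 at 1.11 Å at the reactant end of the path, and the saddle point has C3-H3 at 1.51 Å at the transition state. The forecast of 1.48 Å for C3-H3 came out 0.03 Å too short, which counts as a hit.

And the other carbon-hydrogen bond? On the C6 side the calculation shows H6-C6 at 1.11 Å at the reactant end of the path, and then H6-C6 at 1.50 Å at the transition state. H6-C6 at the transition state, 1.50 Å, and C3-H3, 1.51 Å, are about the same.

Now the bond that forms. The saddle point holds H6-H3 at 1.03 Å at the transition state. The forecast of 1.04 Å for H6-H3 came out 0.01 Å too long, which counts as a hit. The path ends with H6-H3 at 0.76 Å at the product end of the path.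

Distances alone give only the geometry, and the electrons need a measure of their own. For that measure, charges are IAO charges and bond orders are Wiberg bond orders in the IAO basis, at B3LYP-D3(BJ)/def2-SVP. The three reacting bonds carry a bond order of 0.43 for H6-H3 at the transition state, a bond order of 0.46 for H6-C6 and a bond order of 0.45 for C3-H3.

What is happening in the ring meanwhile? The two double bonds of the drawing stand at a bond order of 1.56 for C1-C4 and a bond order of 1.69 for C10-C2. Around C6 the computed structure has a bond order of 1.15 for C6-C1 and a bond order of 1.21 for C6-C2. Around C3 it has a bond order of 1.18 for C4-C3 and a bond order of 1.20 for C3-C10.

Does charge move as well? The path opens with H6 with a charge of 0.13 e at the reactant end of the path and reaches H6 with a charge of 0.03 e at the transition state. The carbon it leaves goes from C6 with a charge of -0.24 e at the reactant end of the path to C6 with a charge of -0.15 e at the transition state. On the opposite side of the ring, the reactant end has H3 with a charge of 0.13 e at the reactant end of the path, and the saddle point has H3 with a charge of 0.03 e at the transition state. Its carbon goes from C3 with a charge of -0.24 e at the reactant end of the path to C3 with a charge of -0.15 e at the transition state.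

How far has each bond come at the saddle point? H6-C6 has made 50% of its change in bond order, and C3-H3 has made 51% of its change in bond order. H6-H3 has made 43% of its change in bond order. On average the three forming and breaking bonds stand at 48% of their change in bond order. At the transition state, C3-H3 and H6-C6 are about equally far along. The blind forecast that the transition state would be central holds: the saddle point is central.

Do the three bonds keep pace with one another? The structure has a synchronicity of 0.94 at the transition state. Along the path the bonds change in one stage, and along the path C3-H3 and H6-C6 change together.

Which motion carries the system over the saddle point? Of the stretching of the three forming and breaking bonds in the imaginary mode, H6-H3 makes up 46%. Of the stretching of the three forming and breaking bonds in the imaginary mode, H6-C6 makes up 27%. Of the stretching of the three forming and breaking bonds in the imaginary mode, C3-H3 makes up 26%.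

What remains to be known is the energy. The level is ωB97M-V/def2-TZVP//B3LYP-D3(BJ)/def2-SVP in the gas phase and the energies are given in enthalpy, unless something else is named; a barrier is counted from the minimum at the reactant end of the path. The balance of the whole step comes out as a -4.1 kcal/mol reaction energy in enthalpy between the minima at the two ends of the path at ωB97M-V/def2-TZVP//B3LYP-D3(BJ)/def2-SVP in the gas phase. And what does the step cost? The climb comes out as a barrier of 44.3 kcal/mol in enthalpy above the minimum at the reactant end of the path at ωB97M-V/def2-TZVP//B3LYP-D3(BJ)/def2-SVP in the gas phase. The blind forecast of 42.0 kcal/mol for the barrier in enthalpy above the minimum at the reactant end of the path at ωB97M-V/def2-TZVP//B3LYP-D3(BJ)/def2-SVP in the gas phase came out 2.3 kcal/mol too low.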